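The ring of the reacting atoms at the saddle point of `C[CH:5]([O:6]O)[CH2:3][O:1]N>>C[CH:5]([O:1]N)[CH2:3][O:6]O` holds four atoms: C3, C5, O1 and O6. This step is classed by the bonds that change in it: two carbon-oxygen bonds form and two carbon-oxygen bonds break; the other members are steps that start from one molecule, taken from two public data sets and computed anew, that share this pattern. The sorting looks at the changing bonds and at which of them share an atom, at nothing beyond in the molecule; the members hold up to 9 non-hydrogen atoms.

The reactant is a chain of three carbons with a heteroatom substituent on each of two neighbouring carbons, C5 and C3. C5 is the middle carbon of the chain. It bears a methyl group, one hydrogen and a hydroperoxy group, attached through O6. With C3 as its fourth neighbour, C5 carries four different groups, and the drawing assigns it no configuration. C3 is a methylene carbon at the end of the chain, and it bears an aminooxy group, attached through O1. Each reacting oxygen has a second heteroatom as its other neighbour: O1 is bonded to the nitrogen of an amino end, and O6 is bonded to the second oxygen of the hydroperoxy group, which ends in a hydrogen. The reactant carries no formal charge. In the step, C5-O6 breaks and C3-O1 breaks, while C5-O1 forms and C3-O6 forms. The two substituents trade carbons, and the product is an isomer of the reactant in which the aminooxy group stands on C5 and the hydroperoxy group stands on C3.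

B3LYP-D3(BJ)/def2-SVP for energies, geometries and harmonic frequencies alike, an ideal gas at 298.15 K and 1 atm; in this class one molecule passes through the saddle point, and barriers count from the minimum at the reactant end of the path. A free energy of activation holds more than the electronic barrier: the changes in zero-point energy and thermal enthalpy, and the entropy change times minus the temperature. For this step the calculation gives 78.5 kcal/mol in electronic energy and 75.2 kcal/mol in free energy: its correction is -3.3 kcal/mol. By itself the entropy term is -0.4 kcal/mol: on one molecule's way to the saddle point, translation and nearly all rotation stay as they were. In the 127 steps counted for this class the median correction is -3.5 kcal/mol, four in five from -4.9 kcal/mol to -2.6 kcal/mol; this step's correction lies inside that range. To estimate a further step of this class, take 3.5 kcal/mol off its electronic barrier and expect to be within 1.4 kcal/mol, as for at least four in five counted steps. What the median correction gives here, 75.0 kcal/mol, misses the computed 75.2 kcal/mol by 0.2 kcal/mol: inside the margin.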